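`[O:8]=[CH2:4].C=[C:1](ON)[O:6]C`

Two bonds have to be made, C4-O6 and C1-O8, and one, C1-O6, has to be broken. The partners are formaldehyde, `[O:8]=[CH2:4]`, and the ketene acetal `C=[C:1](ON)[O:6]C`, in which C1 carries a terminal methylene group, an aminooxy group and the methoxy oxygen O6. In the product `C=[C:1](ON)[O:8][CH2:4][O:6]C` the carbonyl unit stands between C1 and O6: O8 is now bonded to C1, C4 to O6, and the C4-O8 bond drops to a single bond. The formal outcome is an insertion of the carbonyl group into the bond that held the methoxy group on C1. At the saddle point the reacting atoms C1, O6, C4 and O8 form a ring of four atoms.

The saddle point and the minima on both sides of it were optimised at B3LYP-D3(BJ)/def2-SVP in the gas phase; the other levels are single points on those geometries. What remains open is a matter of size. How high is the barrier for exchanging three bonds within such a ring? And how does the number differ when the energies are evaluated again at the other two levels?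

A convention comes before any energy: unless something else is named, an energy here is an electronic energy at B3LYP-D3(BJ)/def2-SVP in the gas phase, and a barrier is counted from the separated molecules. For the insertion, on the geometries optimised at B3LYP-D3(BJ)/def2-SVP, the saddle point's and those of the minima on both sides, the barrier in electronic energy above the separated molecules in the gas phase comes to 47.7 kcal/mol at B3LYP-D3(BJ)/def2-SVP, 54.0 kcal/mol at M06-2X/def2-TZVP and 51.9 kcal/mol at ωB97M-V/def2-TZVP.

The differences against the level of the geometries can then be taken level by level, in the same order. For the second of the three levels, set against B3LYP-D3(BJ)/def2-SVP, M06-2X/def2-TZVP//B3LYP-D3(BJ)/def2-SVP raises the barrier, counted from the separated molecules, by 6.3 kcal/mol, both in electronic energy in the gas phase. For the third, set against B3LYP-D3(BJ)/def2-SVP, ωB97M-V/def2-TZVP//B3LYP-D3(BJ)/def2-SVP raises the barrier, counted from the separated molecules, by 4.2 kcal/mol, both in electronic energy in the gas phase.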